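`O=[C:5]=[CH:4]F.CC(C)(C)[CH:1]=[O:6]`

The single change between the two reactions is the group on C4: a fluoro group in `O=[C:5]=[CH:4]F`, a bromo group in `O=C=CBr`. Both molecules meet the same aldehyde, `CC(C)(C)[CH:1]=[O:6]`, and both give a four-membered ring, drawn as `CC(C)(C)[C@@H]1OC(=O)[C@H]1F` and `CC(C)(C)[C@@H]1OC(=O)[C@H]1Br`.

Where does the group stand relative to the reacting atoms? Two bonds form in this step, C4-C1 and C5-O6. C4-C5 drops to a single bond, and C1-O6 drops to a single bond. The group stands on C4, an atom that gains a bond.

Three things are open. How high is the barrier in each member? Does the change reach the new bond at C4, the new bond at C5, or both? And where does each step end?

The barrier comes up for answer here. Unless something else is named, an energy here is an electronic energy at ωB97M-V/def2-TZVP on geometries from B3LYP-D3(BJ)/def2-SVP in the gas phase, and a barrier is counted from the separated molecules. For this pair of molecules, going from the fluoro member to the bromo member raises the barrier in electronic energy above the separated molecules at ωB97M-V/def2-TZVP//B3LYP-D3(BJ)/def2-SVP in the gas phase by 6.3 kcal/mol, from 11.0 kcal/mol to 17.3 kcal/mol.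

Now the transition state of each member, one bond at a time. The bond orders are of Wiberg's kind, in the IAO basis, at B3LYP-D3(BJ)/def2-SVP. The new bond at the atom carrying the group is C4-C1, and the inspection opens there. How far has it come, and how evenly do the two new bonds change? The two members are about the same in the share of its change in bond order that C4-C1 has made and the synchronicity, all at the transition state.

The other new bond, C5-O6, joins O6 of the aldehyde to C5, the neighbour of C4. How far has it come? In the calculation, the share of its change in bond order that C5-O6 has made at the transition state of the bromo member, 49%, is larger than that at the transition state of the fluoro member, 40%.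

What of the pair of forming bonds? The mean share of their change in bond order that the two forming bonds have made at the transition state of the bromo member, 38%, is larger than that at the transition state of the fluoro member, 32%. And where on the path does the saddle point lie? The transition state is early in both members.

Where does each step end, once the ring has closed? The reaction energy in electronic energy between the separate, relaxed molecules of the two sides at ωB97M-V/def2-TZVP//B3LYP-D3(BJ)/def2-SVP in the gas phase for the bromo member, -37.3 kcal/mol, is higher than that for the fluoro member, -45.4 kcal/mol.

A second reading of the barriers closes the comparison. The barrier in electronic energy above the separated molecules at B3LYP-D3(BJ)/def2-SVP in the gas phase for the bromo member, 13.3 kcal/mol, is higher than that for the fluoro member, 7.2 kcal/mol.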